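What sits where, straight from the drawing: `CO[C:1]1(OC)[O:7][O:5][O:3][CH2:4]1>>[O+:3]([O-:5])=[CH2:4].CO[C:1](OC)=[O:7]`. On the left, C1 carries two methoxy groups and C4 is a methylene carbon with two hydrogens. As drawn, from left to right, this step is a cycloreversion of a primary ozonide to a carbonyl oxide and a carbonyl compound.

Note to self: start with the ring. The reactant `CO[C:1]1(OC)[CH2:4][O:3][O:5][O:7]1` is a five-membered ring of two carbons and three oxygens. Going round it, the atoms are C1, O7, O5, O3, C4, and back to C1. The three oxygens form an unbroken chain, with O7 attached to C1 and O3 attached to C4. C1 has four neighbours: O7, C4 and the two methoxy oxygens, with no hydrogen on it. C4 has O3, C1 and its two hydrogens. The drawing of the ring has no formal charges.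

The left side is one molecule and the right side is two. Two ring bonds break: C4-C1, the only carbon-carbon bond in the ring, and O5-O7, between the middle oxygen and the oxygen on C1. Cutting these two leaves one fragment holding C1 and O7 and another holding C4, O3 and O5. No pair of atoms that was apart on the left is bonded on the right.

O7-C1 rises to a double bond, giving `CO[C:1](=[O:7])OC`, dimethyl carbonate, with both methoxy groups still on C1. C4-O3 rises to a double bond, giving `[CH2:4]=[O+:3][O-:5]`, where O3 bears a formal positive charge and O5, now terminal, bears a formal negative charge. The drawn charges cancel, so this product is neutral overall.

Counted from the reactant at its lowest located minimum; in this class one molecule passes through the saddle point; all at B3LYP-D3(BJ)/def2-SVP in the gas phase, the geometries and harmonic frequencies too. Added here is the change in zero-point energy, the energy that a molecule's vibrations keep even at absolute zero. A correction of -1.4 kcal/mol leads from 14.5 kcal/mol in electronic energy to 13.1 kcal/mol with zero-point energy. 32 reactions counted for the class: a median correction of -2.0 kcal/mol, four in five between -2.3 kcal/mol and -1.8 kcal/mol. For a further reaction of the class: its electronic barrier less 2.0 kcal/mol, margin 0.3 kcal/mol: enough in at least four of five counted reactions. Here: 14.5 kcal/mol less 2.0 kcal/mol leaves 12.5 kcal/mol, against 13.1 kcal/mol computed: 0.6 kcal/mol apart, outside the margin.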